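Let us start where the forecaster started. What could it see? It had the structures, the list of bonds that change, the level, the medium and the question; it had no number of the calculation. You start the same way. Here is the step as drawn: `C[Se@@:3](=[O:7])[CH:5]1CC(C=O)(C=O)[CH2:2]1>>C[Se:3][OH:7].O=CC1(C=O)C[CH:5]=[CH:2]1`. The step drawn here, read from left to right, is a selenoxide syn elimination.

Read the left side with me. Se3 carries a methyl group and the oxygen O7, and it is attached to C5, a carbon of a four-membered ring. The next ring carbon, C2, holds the hydrogen H2. Beyond C2 stands the ring carbon with the two formyl groups, and the fourth ring atom is a methylene carbon joined to C5. Now the right side. H2-O7 forms, H2-C2 breaks, C5-Se3 breaks, Se3-O7 drops to a single bond, and C2-C5 rises to a double bond.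

How hard should that be? The forecaster reasoned that the ring would hold H2 close to eclipsed with the selenoxide oxygen. It thought that no conformational cost would be paid to reach the reactive geometry. The forecaster expected a cost on the other side. The ring with a double bond in it should be the tenser ring, and part of that cost should already be felt on the way to the saddle point. The forecaster judged the two formyl groups to be largely spectators. It reasoned that the methyl group on selenium would do little to help selenium leave. The forecaster expected the barrier to come from weighing the alignment against those two costs.

And the transition state? The forecaster expected the hydrogen transfer to be under way and unfinished. It expected the carbon-selenium bond to be stretched beyond its normal length and still unsevered. That should place the transition state midway along the path. It guessed a length for H2-O7 and one for C5-Se3.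

Keep all that in mind and turn to the calculation. Take the carbon-selenium bond now. The calculation starts from C5-Se3 at 2.00 Å at the reactant end of the path, and the optimised saddle point has C5-Se3 at 2.42 Å at the transition state. The forecast of 2.40 Å for C5-Se3 proved 0.02 Å too short, which counts as a hit.

What of the hydrogen? The reactant has H2-C2 at 1.10 Å at the reactant end of the path, and the saddle point has H2-C2 at 1.40 Å at the transition state. On the oxygen side, the path ends with H2-O7 at 0.97 Å at the product end of the path, and the saddle point has H2-O7 at 1.21 Å at the transition state. The forecast of 1.30 Å for H2-O7 proved 0.09 Å too long, which counts as a hit.

Lengths are one measure, and you can also count electrons shared. By bond order is meant the Wiberg bond order in the IAO basis, by charge the IAO charge, at B3LYP-D3(BJ)/def2-SVP. The saddle point shows a bond order of 0.47 for H2-O7 at the transition state, a bond order of 0.42 for H2-C2 and a bond order of 0.48 for C5-Se3. The ring bond between the two carbons stands at a bond order of 1.31 for C2-C5. Look at the charges on the selenium and its oxygen as well. The reactant has Se3 with a charge of 1.09 e at the reactant end of the path, and the saddle point has Se3 with a charge of 0.74 e at the transition state. For the oxygen, the reactant has O7 with a charge of -0.88 e at the reactant end of the path, and the saddle point has O7 with a charge of -0.70 e at the transition state.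

How far has each bond come? H2-O7 stands at 55% of its change in bond order, and H2-C2 stands at 56% of its change in bond order. C5-Se3 stands at 43% of its change in bond order. At the transition state, H2-C2 and H2-O7 are about equally far along, and along the path H2-C2 and H2-O7 change together. On average the three forming and breaking bonds stand at 51% of their change in bond order at the transition state, with a synchronicity of 0.92 at the transition state. The blind forecast that the transition state would be central holds: this is a central transition state. The path has a single stage.

Now you can ask about energy. Unless something else is named, barriers are counted from the minimum at the reactant end of the path and given in electronic energy, in the gas phase, at ωB97M-V/def2-TZVP//B3LYP-D3(BJ)/def2-SVP. Between the two ends, the calculation has a reaction energy that comes to 5.2 kcal/mol in electronic energy between the minima at the two ends of the path at ωB97M-V/def2-TZVP//B3LYP-D3(BJ)/def2-SVP in the gas phase. What about the medium? At B3LYP-D3(BJ)/def2-SVP, in electronic energy, a conductor-like polarizable continuum model of toluene in place of the gas phase raises the barrier, counted from the minimum at the reactant end of the path, by 1.4 kcal/mol. At B3LYP-D3(BJ)/def2-SVP, in electronic energy, a conductor-like polarizable continuum model of acetonitrile in place of the gas phase raises the barrier, counted from the minimum at the reactant end of the path, by 2.7 kcal/mol.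

And how high is the climb itself? With the saddle point and the minima on both sides kept as optimised at B3LYP-D3(BJ)/def2-SVP, the barrier in electronic energy above the minimum at the reactant end of the path in the gas phase comes to 20.4 kcal/mol at B3LYP-D3(BJ)/def2-SVP, 23.2 kcal/mol at B3LYP-D3(BJ)/6-31G(d), 21.1 kcal/mol at PBE0-D3(BJ)/def2-SVP, 27.9 kcal/mol at ωB97X-D/def2-TZVP and 27.3 kcal/mol at ωB97M-V/def2-TZVP. The blind forecast of 25.0 kcal/mol for the barrier in electronic energy above the minimum at the reactant end of the path at ωB97M-V/def2-TZVP//B3LYP-D3(BJ)/def2-SVP in the gas phase proved 2.3 kcal/mol too low.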